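`N#C[C:9]#[N+:8][O-:3].C/[CH:5]=[CH:6]\Cl`

Let us start with the bonds. Two bonds have to be made: C9-C6 forms and O3-C5 forms. Nothing is broken outright as drawn. Here is the whole reaction with its labels: `N#C[C:9]#[N+:8][O-:3].C/[CH:5]=[CH:6]\Cl>>C[C@@H:5]1[O:3][N:8]=[C:9](C#N)[C@@H:6]1Cl`.

Now we read the two molecules. One partner is `N#C[C:9]#[N+:8][O-:3]`. In it C9 carries a cyano group and is drawn with a triple bond to N8; N8 has the formal positive charge and O3 the formal negative one. The other partner is `C/[CH:5]=[CH:6]\Cl`, an alkene in which C5 bears the methyl group and C6 bears the chlorine. The product is `C[C@@H:5]1[O:3][N:8]=[C:9](C#N)[C@@H:6]1Cl`, a ring of five atoms as drawn, holding O3, N8, C9, C6 and C5. Within that ring we see what happens to the old multiple bonds. C9-N8 drops to a double bond. C6-C5 drops to a single bond. The cyano group stays on C9, the chlorine on C6, the methyl group on C5.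

At the transition state the reacting atoms form a ring of five atoms, the same five labels we have just gone round.

What is open, then? Where on the path does the transition state lie? How high is it? How long are the two new bonds there, and what are their bond orders? And does the path pass through one stage or through several?

Before we walk along the path we fix two conventions. For the bonding, by bond order is meant the Wiberg bond order in the IAO basis. For the energies, barriers are counted from the complex of the two partners; unless something else is named they are given in electronic energy, in the gas phase, at B3LYP-D3(BJ)/def2-SVP.

We begin at the top of the profile, with our eyes on the two contacts that close the ring, one at the carbon end of the three-atom partner and one at its oxygen end. The calculation finds that 29% into the stretch of the path in which the bonds change, the electronic energy at B3LYP-D3(BJ)/def2-SVP in the gas phase stands at 17.0 kcal/mol above the complex of the two partners; C9-C6 is 2.21 Å long (bond order 0.29), O3-C5 is 2.35 Å long (0.21). On the matter of position, judged by how far the bond changes have come, the transition state is early.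

That gives us the height. The path itself has a barrier of 17.0 kcal/mol in electronic energy above the complex of the two partners at B3LYP-D3(BJ)/def2-SVP in the gas phase. On the same geometries, a second level yields a barrier of 18.7 kcal/mol in electronic energy above the complex of the two partners at ωB97M-V/def2-TZVP//B3LYP-D3(BJ)/def2-SVP in the gas phase.

Next, how does each of the two new bonds proceed along the stretch? We take them one at a time. At the carbon end, C9-C6 reaches half of its change at 42% of the stretch of the path in which the bonds change. At the oxygen end, O3-C5 reaches half of its change at 52% of that stretch.

What about the number of stages? Is there anywhere for the system to rest between the two partners and the ring? According to the computed profile, the path runs in one stage.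

Now we move on toward the product end. The things to look at there are again the two ring-closing contacts, and where the energy stands relative to our zero. In the calculation, 76% into the stretch of the path in which the bonds change, the electronic energy at B3LYP-D3(BJ)/def2-SVP in the gas phase stands at 12.5 kcal/mol below the complex of the two partners; C9-C6 is 1.64 Å long (bond order 0.90), O3-C5 is 1.93 Å long (0.65).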